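A: The bonds to make and break stand in the labelled step: `C[C:4](=[O:5])/[CH:6]=[C:1](/c1ccc(C(F)(F)F)cc1)[CH3:7]>>C/[C:4]([OH:5])=[CH:6]/[C:1](c1ccc(C(F)(F)F)cc1)=[CH2:7]`. H7-O5 forms and H7-C7 breaks. As drawn, from left to right, this step is a [1,5] sigmatropic shift of hydrogen from a methyl group, cis to the carbonyl group, to the oxygen of an enone or enal, giving a dienol.

B: What else has to change when this one hydrogen moves?

A: Read along the chain from C7 through C1, C6 and C4 to O5. C7-C1 rises to a double bond, C1-C6 drops to a single bond, C6-C4 rises to a double bond, and C4-O5 drops to a single bond. H7 leaves C7 and ends on O5, while the aryl ring with its trifluoromethyl group stays on C1.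

B: At what level was the geometry found, and what stands on it?

A: The saddle point and the minima on both sides were optimised at B3LYP-D3(BJ)/def2-SVP in gas phase. The levels B3LYP-D3(BJ)/def2-TZVP and M06-2X/6-311+G(d,p) are single points on those geometries.

B: Then two questions are open. How high is the barrier for carrying H7 from C7 to O5, and how much does that number differ from level to level?

A: Let me fix the convention: what follows is electronic energy at B3LYP-D3(BJ)/def2-SVP in the gas phase wherever nothing else is named, with each barrier counted from the reactant at its lowest located minimum.

B: What does going to M06-2X/6-311+G(d,p) do to the barrier?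

A: In electronic energy in the gas phase, the change from B3LYP-D3(BJ)/def2-SVP to M06-2X/6-311+G(d,p)//B3LYP-D3(BJ)/def2-SVP raises the barrier, counted from the reactant at its lowest located minimum, by 2.5 kcal/mol.

B: And the barriers themselves, level by level?

A: With the saddle point and the minima on both sides kept as optimised at B3LYP-D3(BJ)/def2-SVP, the barrier in electronic energy above the reactant at its lowest located minimum in the gas phase comes to 26.3 kcal/mol at B3LYP-D3(BJ)/def2-SVP, 27.3 kcal/mol at B3LYP-D3(BJ)/def2-TZVP and 28.8 kcal/mol at M06-2X/6-311+G(d,p).

B: Now the two ends of the path. Where does the dienol stand against the enone at each level?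

A: The calculation places the step at a reaction energy of 9.8 kcal/mol in electronic energy between the separate, relaxed molecules of the two sides at B3LYP-D3(BJ)/def2-SVP in the gas phase. Next comes a reaction energy of 9.2 kcal/mol in electronic energy between the separate, relaxed molecules of the two sides at B3LYP-D3(BJ)/def2-TZVP//B3LYP-D3(BJ)/def2-SVP in the gas phase. The third figure is a reaction energy of 7.4 kcal/mol in electronic energy between the separate, relaxed molecules of the two sides at M06-2X/6-311+G(d,p)//B3LYP-D3(BJ)/def2-SVP in the gas phase.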